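Bonds to make and break, read off `C=C(C#[C-:1])[N+:9](C)=[CH2:2].[CH4:8]>>C=C(C#[C:1][CH3:8])[N:9](C)[CH3:2]`: C8-C1 forms, C2-H8 forms, C8-H8 breaks. The steps of one class all share one pattern of changing bonds between the same elements; in this step a carbon-carbon bond forms, a carbon-hydrogen bond forms, a carbon-hydrogen bond breaks and a carbon-nitrogen double bond becomes a single bond; the members are steps that start from two molecules, taken from a public data set and computed anew. Membership goes by the changing bonds and by which of them share an atom, not by what else the molecules bear; the largest member has 10 non-hydrogen atoms.

Now the step itself, for later me. One molecule, `C=C(C#[C-:1])[N+:9](C)=[CH2:2]`, is neutral overall and carries two formal charges: plus on N9, minus on C1. C1 is the end carbon of a carbon-carbon triple bond and bears nothing beyond that triple bond. N9 bears a methyl group, a double bond to C2 and a single bond to an unlabelled alkene carbon. That alkene carbon also holds a terminal methylene and the other end of the triple bond. C2 is a methylene end with two hydrogens, attached to N9 alone. The other molecule, `[CH4:8]`, is methane: C8 with four hydrogens, one of them H8. It has no formal charge and no group on it. The reacting ends of the chain are C1 and C2, with three atoms between them: two carbons and N9. In the same step C2-N9 drops to a single bond. In `C=C(C#[C:1][CH3:8])[N:9](C)[CH3:2]`, C1 bears a methyl group, C2 is a methyl group on N9 with H8 as its third hydrogen, and N9 is a neutral amine with both formal charges gone.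

The two barriers are taken from the separated molecules; one level serves throughout, B3LYP-D3(BJ)/def2-SVP, for geometries and harmonic frequencies too; free energies are for ideal gases at 1 atm each, 298.15 K; in this class two molecules meet at the saddle point. To the electronic barrier are added the changes in zero-point energy and thermal enthalpy and the entropy term, which is minus the temperature times the change in entropy. For this step the calculation gives 40.2 kcal/mol in electronic energy and 48.5 kcal/mol in free energy: its correction is +8.3 kcal/mol. By itself the entropy term is +9.9 kcal/mol: two molecules that moved freely are one unit at the saddle point, and that motion is now vibration. Over 64 counted steps of the class: a median correction of +9.7 kcal/mol, +8.0 kcal/mol to +11.4 kcal/mol for four in five; this step's correction lies inside that range. On a further step of the class add 9.7 kcal/mol to the electronic barrier and keep a margin of 1.7 kcal/mol: that held in at least four of five counted steps. The rule's answer for this step is 49.9 kcal/mol, the calculated barrier 48.5 kcal/mol; they part by 1.4 kcal/mol: inside the margin. This step's electronic barrier is better taken from ωB97M-V/def2-TZVP, which on the same geometries gives 50.6 kcal/mol.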